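The 4-methoxyphenyl member: `COc1ccc([N+:7]([BH3-:1])=[CH2:2])cc1>>COc1ccc([N:7]([BH2:1])[CH3:2])cc1`. The 4-(methoxycarbonyl)phenyl member: `COC(=O)c1ccc([N+:7]([BH3-:1])=[CH2:2])cc1>>COC(=O)c1ccc([N:7]([BH2:1])[CH3:2])cc1`.

One class holds both reactions shown: taken from left to right as drawn, either one is a hydride shift from boron to carbon in the Lewis adduct of a borane and an imine.

The one change between the two structures is the group on N7: a 4-methoxyphenyl group in the 4-methoxyphenyl member, a 4-(methoxycarbonyl)phenyl group in the 4-(methoxycarbonyl)phenyl member. On the left-hand side of each reaction stands the adduct: B1 carries three hydrogens, H1 among them, and is bonded to N7, and N7 is double-bonded to the methylene carbon C2. N7 bears a formal positive charge and B1 a formal negative charge. On the right-hand side stands a neutral molecule: B1 carries two hydrogens and is bonded to N7, and C2 is a methyl carbon on N7. In both members the right-hand side has the new bond H1-C2, B1-H1 is lost, and C2-N7 drops to a single bond. On each side the changed group stands directly on N7, an atom whose bonds change, next to B1 and C2. Within that group, the part that differs between the members, a methoxy group or a methoxycarbonyl group, stands further off, on the ring carbon opposite the one bonded to N7.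

In the solvent model no structure is relaxed again: reactants and products stand as optimised in the gas phase; for both members the reaction energy is taken between the reactant and the product, each at its lowest located minimum, right-hand side less left-hand side; what is compared throughout is the electronic reaction energy at B3LYP-D3(BJ)/def2-SVP; lower means more negative or less positive, and a lower member is named only where the two differ by more than 1.0 kcal/mol.

In the gas phase, -30.4 kcal/mol is computed as the reaction energy of the 4-methoxyphenyl member, -33.0 kcal/mol as that of the 4-(methoxycarbonyl)phenyl member; the two differ by 2.6 kcal/mol, with the 4-(methoxycarbonyl)phenyl member the lower.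

In a conductor-like polarizable continuum model of acetonitrile the reaction energy of the 4-methoxyphenyl member is -24.4 kcal/mol and that of the 4-(methoxycarbonyl)phenyl member -27.2 kcal/mol; the two differ by 2.8 kcal/mol, with the 4-(methoxycarbonyl)phenyl member the lower.

The 4-(methoxycarbonyl)phenyl member's reaction energy less the 4-methoxyphenyl member's equals the energy of an exchange on paper, in which the 4-(methoxycarbonyl)phenyl member's reaction runs forwards and the 4-methoxyphenyl member's backwards.

Between the gas phase and the conductor-like model of acetonitrile the shifts in reaction energy are +6.0 kcal/mol for the 4-methoxyphenyl member, +5.8 kcal/mol for the 4-(methoxycarbonyl)phenyl member; the difference was -2.6 kcal/mol and becomes -2.8 kcal/mol: a change of 0.2 kcal/mol.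

For this class the count runs over 115 pairs, which draw on 80 reactions: one reaction energy shifts by 5.5 kcal/mol and a pair's difference by 0.6 kcal/mol (median sizes); in eight pairs out of ten the difference changes by 1.0 kcal/mol at most; 79 pairs can be ranked in the gas phase, and in the conductor-like model of acetonitrile the ranking is unchanged in 69, reversed in none and lost, as too close, in 10; this pair is part of that count.

If a further pair from the class is to be judged, estimate the difference in the conductor-like model of acetonitrile by the one in the gas phase; eight times out of ten the two lie within 1.0 kcal/mol; the ranking is kept in 69 of 79 ranked pairs; single reaction energies are shifted at least twice as much, 5.5 kcal/mol against 0.6 kcal/mol in the median; agreement between the two settings is counted; the accuracy of the continuum model is a separate matter.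

Carried over unchanged, this pair's difference would be off by 0.2 kcal/mol, within the 1.0 kcal/mol allowed; in the gas phase as in the conductor-like model of acetonitrile, the lower reaction energy belongs to the 4-(methoxycarbonyl)phenyl member.

How often such an estimate holds was counted on some computed cases of the class; for further cases it may hold less often.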